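`[H]/N=[C:5](\[C:3](O)=[O:4])[C:1](N)=O`

Question: for the shift of the carbamoyl carbon C1 from the imine carbon C5 to the acid oxygen O4 in `[H]/N=[C:5](/[C:1](N)=O)[C:3](=[O:4])O`, how high is the barrier, how long are the two reacting bonds at the saddle point, and where on the path does that point lie?

The forecaster could see the drawn structures, the list of bonds that change, and the method and medium to be used. It could see no energy, no optimised geometry and no bond order. The structures alone say this much. In the reactant, C5 carries three things: the imine nitrogen, the carbamoyl carbon C1 and the acid carbon C3. O4 is the doubly bonded oxygen on C3. In the product `N=[C:5]=[C:3](O)[O:4][C:1](N)=O`, C1 is attached to O4 and no longer to C5. The C1-O4 bond forms and the C1-C5 bond breaks. As drawn, C3-O4 drops to a single bond and C3-C5 rises to a double bond, which then stands next to the carbon-nitrogen double bond at C5. The reacting atoms C1, C5, C3 and O4 close a ring of four atoms at the transition state.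

The forecaster reasoned that C1 would attract O4 and that the new bond could start with some ionic character. It thought that the amino group on C1 would steady the cationic character that C1 takes on during the shift. Against this, the forecaster argued that the carbon-carbon bond to be broken should be sturdy, that the four-membered arrangement would allow only poor orbital overlap, and that the cumulated product should lie high in energy. It expected no help from the acid hydroxyl group or from the imine hydrogen. From these points the forecaster concluded that the barrier should be a high one. For the geometry, the forecaster pictured an old bond already stretched and a new bond only partly made, and it judged that the transition state would be central.

Now the calculation, geometry to begin with. Along the path, the path has a single stage. The breaking bond starts with C1-C5 at 1.52 Å at the reactant end of the path, and the optimised saddle point has C1-C5 at 2.17 Å at the transition state. On this separation, the forecast of 2.05 Å for C1-C5 came out 0.12 Å too short, which counts as a hit. The forming bond appears there with C1-O4 at 1.72 Å, on its way to C1-O4 at 1.37 Å at the product end of the path. The blind forecast of 1.85 Å for C1-O4 at the transition state came out 0.13 Å too long, which counts as a hit.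

How far have the bonds come? A convention is needed here: by bond order is meant the Wiberg bond order in the IAO basis, by charge the IAO charge, at B3LYP-D3(BJ)/def2-SVP. By that count, C1-C5 has covered 71% of the way to its product bond order at the transition state, and C1-O4 has covered 48% of the way to its product bond order. For the pair, the two forming and breaking bonds have made 59% of their change in bond order on average. As to the place of the saddle point on the path, the blind forecast that the transition state would be central holds: the saddle point is central.

The energies remain, and their convention is that what follows is electronic energy at ωB97M-V/def2-TZVP on geometries from B3LYP-D3(BJ)/def2-SVP in the gas phase wherever nothing else is named, with each barrier counted from the minimum at the reactant end of the path. The product side is reached with a reaction energy of 35.5 kcal/mol in electronic energy between the minima at the two ends of the path at ωB97M-V/def2-TZVP//B3LYP-D3(BJ)/def2-SVP in the gas phase. The climb to the four-membered saddle point comes out as an 83.1 kcal/mol barrier in electronic energy above the minimum at the reactant end of the path at ωB97M-V/def2-TZVP//B3LYP-D3(BJ)/def2-SVP in the gas phase. Concerning that height, the blind forecast of 45.0 kcal/mol for the barrier in electronic energy above the minimum at the reactant end of the path at ωB97M-V/def2-TZVP//B3LYP-D3(BJ)/def2-SVP in the gas phase came out 38.1 kcal/mol too low.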